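Which groups sit on the reacting atoms? The two partners are `O=[C:9]=[CH:8]F`, a ketene, and `N#Cc1cccc([CH:7]=[O:2])c1`, an aldehyde. In the ketene, C9 carries two double bonds, one to its own oxygen atom and one to C8, and nothing else. C8 carries a fluorine atom and a hydrogen atom, so the fluorine stands directly on a reacting carbon. In the aldehyde, C7 is doubly bonded to O2, carries one hydrogen atom and is attached to a benzene ring. A cyano group sits on that ring, meta to C7, and it is bonded to none of the reacting atoms.

What does the step make of these two molecules? The reaction as drawn is `O=[C:9]=[CH:8]F.N#Cc1cccc([CH:7]=[O:2])c1>>N#Cc1cccc([C@H:7]2[C@@H:8](F)[C:9](=O)[O:2]2)c1`.

Which new ring stands in the product? The product holds a four-membered ring of three carbon atoms and one oxygen atom. Going round it one meets C7, C8, C9 and O2, and O2 is bonded back to C7. Each partner gives two ring atoms, and no atom of either partner is lost.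

What remains on each ring atom? C9 still bears its own oxygen atom as a carbonyl group, and with O2 it makes up an ester group within the ring. C8 bears the fluorine atom and its hydrogen atom. C7 bears its hydrogen atom and the benzene ring with the cyano group. The fluorine atom and the benzene ring thus stand on neighbouring ring carbons, and both of these carbons are stereocentres as drawn.

Each number in a solvent rests on single points at the gas-phase geometries, in electronic energy at B3LYP-D3(BJ)/def2-SVP, and is set against the gas phase; the barrier is counted from the complex of the two partners; up to 0.5 kcal/mol counts as about the same. For this ring closure the calculation gives a barrier of 14.7 kcal/mol in the gas phase.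

In acetonitrile the conductor-like model lowers the barrier by 1.5 kcal/mol and SMD lowers it by 2.2 kcal/mol. In toluene the conductor-like model lowers the barrier by 0.7 kcal/mol and SMD lowers it by 1.1 kcal/mol. Acetonitrile leaves the barrier 0.8 kcal/mol below where toluene leaves it, both in the conductor-like model.

By charge is meant the IAO charge. The labelled atoms are C7 and O2 of the aldehyde group and C8 and C9 of the ketene, and at them C8-C7 forms, C9-O2 forms, C8-C9 drops to a single bond and C7-O2 drops to a single bond. The labelled atoms bear about as much charge, whatever its sign, at the transition state as at the reactant end of the path. In every 100 steps computed alike whose labelled atoms bear about as much charge, signs aside, at the transition state, acetonitrile in the conductor-like model lowers the barrier in 51, raises it in 16 and leaves it about the same in 33: this step belongs to the 51 with the lower barrier; in SMD acetonitrile lowers this step's barrier.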